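Let us put the starting material on the board as it stands at the reactant end of the path, every bond still as drawn: `C[c:7]1o[cH:6][c:9](O)[c:2]1N`. It is a five-membered ring holding one oxygen. C7 carries the methyl group and sits next to the ring oxygen. On the other side of that oxygen is C6, which carries a hydrogen. C9 bears the hydroxyl group, C2 bears the amino group, and these two are joined to each other at the back of the ring.

Now we draw the product beside it: `C[C@@:7]12O[C@@H:6]1[C:9](O)=[C:2]2N`. The ring oxygen still bridges C7 and C6, but these two carbons are now also linked directly. C7-C6 forms, so a three-membered ring with the oxygen appears, fused to a four-membered carbon ring. In the drawing, C9-C6 drops to a single bond and C7-C2 drops to a single bond, while C9-C2 rises to a double bond. One new bond across the ring, and the double bonds change places.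

What do we want to know as we walk along? How does the distance between C7 and C6 stand at the top of the path, and how strong is the link there? Where in the course of the bond changes does the top lie? How high is it? And does the path have any resting place on the way?

Two conventions go on the corner of the board. For the link between the carbons, by bond order is meant the Wiberg bond order in the IAO basis. For the heights, what follows is electronic energy at B3LYP-D3(BJ)/def2-SVP in the gas phase wherever nothing else is named, with each barrier counted from the minimum at the reactant end of the path.

On the overall form of the profile, the path runs in one stage.

We look at the two carbons flanking the oxygen, at the summit of the profile: 23% into the stretch of the path in which the bonds change, the electronic energy at B3LYP-D3(BJ)/def2-SVP in the gas phase stands at 93.4 kcal/mol above the minimum at the reactant end of the path; C7-C6 is 1.97 Å long (bond order 0.44). As to its place, the transition state comes at 23% of the stretch of the path in which the bonds change, and judged by how far the bond changes have come, the transition state is early.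

The thing to watch next is the same pair of carbons on the product side of the summit. Here 47% into the stretch of the path in which the bonds change, the electronic energy at B3LYP-D3(BJ)/def2-SVP in the gas phase stands at 90.8 kcal/mol above the minimum at the reactant end of the path; C7-C6 is 1.84 Å long (bond order 0.66). In between these two stations lies a marker for the new bond: C7-C6 reaches half of its change at 33% of the stretch of the path in which the bonds change.

That leaves the height of the climb itself. Along the path we have just walked, the computation gives a barrier of 93.4 kcal/mol in electronic energy above the minimum at the reactant end of the path at B3LYP-D3(BJ)/def2-SVP in the gas phase. With the energy re-evaluated on the same geometries, we write beside it a barrier of 90.1 kcal/mol in electronic energy above the minimum at the reactant end of the path at ωB97M-V/def2-TZVP//B3LYP-D3(BJ)/def2-SVP in the gas phase.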